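`C[N+:4](=[CH2:3])[N-:7]C(=O)C(F)(F)F.CO[C:9](C)=[CH2:1]>>CO[C@@:9]1(C)[CH2:3][N:4](C)[N:7](C(=O)C(F)(F)F)[CH2:1]1`

`C[N+:4](=[CH2:3])[N-:7]C(=O)C(F)(F)F.C[C:9](CO)=[CH2:1]>>C[N:4]1[CH2:3][C@@:9](C)(CO)[CH2:1][N:7]1C(=O)C(F)(F)F`

As drawn, from left to right, either reaction is a 1,3-dipolar cycloaddition of an azomethine imine to an alkene.

The single change between the two structures is the group on C9: a methoxy group in the methoxy member, a hydroxymethyl group in the hydroxymethyl member. C9 is a reacting atom and gains a bond, so the changed group sits directly on a bond-forming carbon. In the methoxy member the oxygen is bonded straight to C9, and the alkene is an enol ether. In the hydroxymethyl member a methylene carbon stands between C9 and the oxygen, and the alkene is an allylic alcohol. Each C9 also carries a methyl group, and the other alkene end, C1, is a bare methylene.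

The azomethine imine is the same molecule in both. C3 is a methylene carbon double-bonded to N4, N4 carries a methyl group and the formal positive charge, and N7 carries the formal negative charge and a trifluoroacetyl group.

For both members, C3-C9 forms and N7-C1 forms. C3-N4 drops to a single bond, and C9-C1 drops to a single bond. No bond breaks as drawn.

Each product is a neutral, saturated five-membered ring with two adjacent nitrogens, a pyrazolidine. Going round, the ring reads C3, N4, N7, C1, C9. C9 ends up as a quaternary ring carbon.

For either member a barrier is the height above the separated molecules; the energies at both levels rest on the geometries optimised at B3LYP-D3(BJ)/def2-SVP; every barrier below is an electronic energy in the gas phase; which barrier is the lower is said only for gaps over 1.0 kcal/mol. The methoxy member's barrier stands at 23.0 kcal/mol and the hydroxymethyl member's at 16.2 kcal/mol at B3LYP/def2-SVP: the hydroxymethyl member has the lower barrier, by 6.8 kcal/mol. The methoxy member comes to a barrier of 13.2 kcal/mol at B3LYP-D3(BJ)/def2-SVP, the hydroxymethyl member to one of 6.0 kcal/mol; the gap is 7.2 kcal/mol, and the lower barrier is the hydroxymethyl member's. The methoxy member's barrier moves by -9.8 kcal/mol from B3LYP/def2-SVP to B3LYP-D3(BJ)/def2-SVP, the hydroxymethyl member's by -10.2 kcal/mol; the gap, the hydroxymethyl member's barrier less the methoxy member's, goes from -6.8 kcal/mol to -7.2 kcal/mol: a move of 0.4 kcal/mol. For the 94 pairs counted in this class, which 113 reactions make up, the median size of a barrier's move is 9.3 kcal/mol, that of a gap's move 0.8 kcal/mol; 1.5 kcal/mol or less is the move of eight gaps in ten; 62 of the pairs have a gap that is called at B3LYP/def2-SVP: at B3LYP-D3(BJ)/def2-SVP the order is kept in 52 of these, turned round in none and too close to call in 10; the class's count takes in this pair too. When a further pair of the class is taken up, take the gap at B3LYP/def2-SVP as the estimate of the gap at B3LYP-D3(BJ)/def2-SVP, usually to within 1.5 kcal/mol; a barrier by itself moves by 9.3 kcal/mol in the median, at least twice as far as a gap (0.8 kcal/mol); how true either level is lies outside these numbers. This pair's own move of the gap, 0.4 kcal/mol, lies within the 1.5 kcal/mol that covers eight cases of ten; the hydroxymethyl member has the lower barrier at B3LYP/def2-SVP and at B3LYP-D3(BJ)/def2-SVP alike: the order holds.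

How often such an estimate holds was counted on some computed cases of the class; for further cases it may hold less often.

Outside that comparison, on the same geometries, the more reliable ωB97M-V/def2-TZVP gives barriers of 20.2 kcal/mol for the methoxy member and 14.3 kcal/mol for the hydroxymethyl member.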